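A: Start with the groups in `C[C:6](=O)[O:5]/[C:8](C)=[CH:2]\[C:4](C)=[N:9]\C(F)(F)F>>C[C:6](=O)[N:9](C(F)(F)F)/[C:4](C)=[CH:2]\[C:8](C)=[O:5]`. On the left, O5 carries an acetyl group whose carbonyl carbon is C6, and C8, bonded to O5, carries a methyl group. C4 carries a methyl group too, and N9, doubly bonded to C4, carries a trifluoromethyl group. C2 bears one hydrogen and links C8 to C4.

B: And on the right?

A: The acetyl group stands on N9. N9-C6 forms and O5-C6 breaks. C4-C2 rises to a double bond, and so does C8-O5. N9-C4 drops to a single bond, and C2-C8 drops to a single bond. The step drawn here, read from left to right, is a 1,5-shift of an acyl group from oxygen to nitrogen.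

B: The drawing stops there. How high is the saddle point between the two sides, where does the product side lie against the reactant, and how far do those numbers differ from level to level?

A: The saddle point and the minima on both sides were optimised at B3LYP-D3(BJ)/def2-SVP, and every other level is a single point on those geometries. Energies are given in electronic energy at B3LYP-D3(BJ)/def2-SVP in the gas phase, unless something else is named, and a barrier is counted from the reactant at its lowest located minimum. The calculation finds a barrier of 12.5 kcal/mol in electronic energy above the reactant at its lowest located minimum at B3LYP-D3(BJ)/def2-SVP in the gas phase. For the two sides, the step has a reaction energy in electronic energy between the separate, relaxed molecules of the two sides at B3LYP-D3(BJ)/def2-SVP in the gas phase that comes to -2.8 kcal/mol.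

B: What is left when the dispersion term is taken away?

A: That level is B3LYP/def2-SVP, and the saddle point there stands at a barrier of 13.3 kcal/mol in electronic energy above the reactant at its lowest located minimum at B3LYP/def2-SVP//B3LYP-D3(BJ)/def2-SVP in the gas phase. The two sides come with a reaction energy in electronic energy between the separate, relaxed molecules of the two sides at B3LYP/def2-SVP//B3LYP-D3(BJ)/def2-SVP in the gas phase that comes to -1.4 kcal/mol. At B3LYP-D3(BJ)/def2-SVP, in electronic energy, the D3(BJ) dispersion term moves the barrier, counted from the reactant at its lowest located minimum, by 0.9 kcal/mol, which counts as about the same.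

B: Now another functional on the same basis set?

A: The step then shows a barrier of 15.0 kcal/mol in electronic energy above the reactant at its lowest located minimum at ωB97X-D/def2-SVP//B3LYP-D3(BJ)/def2-SVP in the gas phase. Its two sides have a reaction energy in electronic energy between the separate, relaxed molecules of the two sides at ωB97X-D/def2-SVP//B3LYP-D3(BJ)/def2-SVP in the gas phase that comes to -4.1 kcal/mol. In electronic energy in the gas phase, the change from B3LYP-D3(BJ)/def2-SVP to ωB97X-D/def2-SVP//B3LYP-D3(BJ)/def2-SVP raises the barrier, counted from the reactant at its lowest located minimum, by 2.6 kcal/mol.

B: And that functional on the other basis set?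

A: Here the computed step has a barrier of 15.8 kcal/mol in electronic energy above the reactant at its lowest located minimum at ωB97X-D/6-311+G(d,p)//B3LYP-D3(BJ)/def2-SVP in the gas phase. Between its two sides lies a reaction energy in electronic energy between the separate, relaxed molecules of the two sides at ωB97X-D/6-311+G(d,p)//B3LYP-D3(BJ)/def2-SVP in the gas phase that comes to -2.5 kcal/mol. In electronic energy in the gas phase, the change from B3LYP-D3(BJ)/def2-SVP to ωB97X-D/6-311+G(d,p)//B3LYP-D3(BJ)/def2-SVP raises the barrier, counted from the reactant at its lowest located minimum, by 3.4 kcal/mol.

B: Which level remains?

A: The remaining one yields a barrier of 16.4 kcal/mol in electronic energy above the reactant at its lowest located minimum at M06-2X/6-311+G(d,p)//B3LYP-D3(BJ)/def2-SVP in the gas phase. For its two sides, there is a reaction energy in electronic energy between the separate, relaxed molecules of the two sides at M06-2X/6-311+G(d,p)//B3LYP-D3(BJ)/def2-SVP in the gas phase that comes to -1.4 kcal/mol. In electronic energy in the gas phase, the change from B3LYP-D3(BJ)/def2-SVP to M06-2X/6-311+G(d,p)//B3LYP-D3(BJ)/def2-SVP raises the barrier, counted from the reactant at its lowest located minimum, by 4.0 kcal/mol.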